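Bonds to make and break, as drawn in `N[C:2](O)=[O:8].C[CH:3]=[CH2:1]>>C[C@@H:3]1[C@@:2](N)(O)[O:8][CH2:1]1`: C3-C2 and C1-O8 form, and C3-C1 and C2-O8 each drop to a single bond. The steps classed with this one are steps that start from two molecules, taken from a public data set and computed anew; they share one pattern of bonds with it: a carbon-carbon bond forms, a carbon-oxygen bond forms, a carbon-carbon double bond becomes a single bond and a carbon-oxygen double bond becomes a single bond. The class takes in which changing bonds share an atom and leaves out all else in a structure; in size the members go up to 10 non-hydrogen atoms.

The first molecule is carbamic acid, `N[C:2](=[O:8])O`. Its carbonyl carbon, C2, carries an amino group and a hydroxyl group beside the double bond to O8. The partner is propene, `[CH2:1]=[CH:3]C`. Its double bond runs between C3, which carries the methyl group and one hydrogen, and C1, the methylene end with two hydrogens. The methyl-bearing carbon of the alkene meets the carbonyl carbon, and the methylene end meets the carbonyl oxygen. At the saddle point the reacting atoms C3, C2, O8 and C1 form a ring of four atoms. The product, `C[C@H:3]1[CH2:1][O:8][C@:2]1(N)O`, is an oxetane, with a new four-membered ring of one oxygen and three carbons. C2 now bears the amino group, the hydroxyl group, the ring oxygen O8 and C3, while C3 bears the methyl group and one hydrogen. C2 and C3 are stereocentres, each drawn with a defined configuration.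

Geometries from B3LYP-D3(BJ)/def2-SVP; on them electronic energies in the gas phase, barriers from the separated molecules. At B3LYP-D3(BJ)/def2-SVP this step's barrier is 63.7 kcal/mol, at ωB97M-V/def2-TZVP 66.5 kcal/mol: a move by +2.8 kcal/mol. Among the 193 steps of its class computed alike the median move is +1.0 kcal/mol; between -0.5 kcal/mol and +3.1 kcal/mol lie eight of ten: this step lies inside that span. Here the allowance outweighs the class's median move, +1.0 kcal/mol; for a next step computed alike expect the barrier at ωB97M-V/def2-TZVP within 2.1 kcal/mol of its barrier at B3LYP-D3(BJ)/def2-SVP plus the class's median: eight of ten or more of the counted steps lay inside. This step's own barriers, 63.7 kcal/mol at B3LYP-D3(BJ)/def2-SVP and 66.5 kcal/mol at ωB97M-V/def2-TZVP, differ by 2.8 kcal/mol; the class's median added gives a sum of 64.7 kcal/mol, 1.8 kcal/mol away: within the allowance. The 193 steps counted include this step.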